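`C[C:1](C)=[S+:4][O-:8].CC/[CH:9]=[CH:6]/C=O>>CC[C@H:9]1[C:1](C)(C)[S:4][O:8][C@@H:6]1C=O`

`C[C:1](C)=[S+:4][O-:8].CO/[CH:9]=[CH:6]/C=O>>CO[C@@H:9]1[C:1](C)(C)[S:4][O:8][C@H:6]1C=O`

The two reactions shown share their class: either one, taken from left to right as drawn, is a 1,3-dipolar cycloaddition of a sulfine (a thiocarbonyl oxide) to an alkene.

The ethyl member and the methoxy member start from the same sulfine: C1 bears two methyl groups and is double-bonded to S4, S4 carries a formal plus charge, and O8, bonded to S4, carries a formal minus charge. The partner on the left-hand side is in each case an open-chain alkene, C9 double-bonded to C6, with a formyl group on C6. The right-hand side of each reaction is one molecule, a five-membered ring running C1, S4, O8, C6, C9 and back to C1. Two bonds form that the left-hand side lacks: C1-C9 and O8-C6. C1-S4 drops to a single bond, C9-C6 drops to a single bond, and the formal charges on S4 and O8 are gone. The one group that is changed sits directly on C9, an atom whose bonds change. In the ethyl member that carbon bears an ethyl group, in the methoxy member a methoxy group, joined through its oxygen. On the left-hand side this group stands on one end of the alkene double bond; on the right-hand side it stands on that same atom, a ring carbon bonded to C1 and C6.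

Right-hand side less left-hand side, taken between the separate, relaxed molecules of the two sides: that is either member's reaction energy; in the solvent model no structure is relaxed again: reactants and products stand as optimised in the gas phase; lower means more negative or less positive, and a lower member is named only where the two differ by more than 1.0 kcal/mol; neither the kind of energy nor the level changes: each number is an electronic reaction energy at B3LYP-D3(BJ)/def2-SVP.

In the gas phase, -32.5 kcal/mol is computed as the reaction energy of the ethyl member, -27.5 kcal/mol as that of the methoxy member; the difference comes to 5.0 kcal/mol, and the lower value belongs to the ethyl member.

In a conductor-like polarizable continuum model of acetonitrile the ethyl member shows a reaction energy of -27.4 kcal/mol, the methoxy member one of -20.5 kcal/mol; the difference comes to 6.9 kcal/mol, and the lower value belongs to the ethyl member.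

Run the methoxy member's reaction forwards and the ethyl member's backwards, on paper: the energy of that exchange is the methoxy member's reaction energy less the ethyl member's.

The step from the gas phase to the conductor-like model of acetonitrile changes the reaction energy of the ethyl member by +5.1 kcal/mol and that of the methoxy member by +7.0 kcal/mol; the difference between the two changes by 1.9 kcal/mol, from +5.0 kcal/mol to +6.9 kcal/mol.

The count for this class covers 480 pairs built from 376 reactions: one reaction energy shifts by 3.4 kcal/mol and a pair's difference by 0.6 kcal/mol (median sizes); in eight pairs out of ten the difference changes by 1.1 kcal/mol at most; a lower member can be named in the gas phase in 374 pairs: in the conductor-like model of acetonitrile the same member is lower in 338, the other in none, and the call is too close in 36; this pair is part of that count.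

In the case of one more pair from this class, the difference in the conductor-like model of acetonitrile can be put equal to the one in the gas phase, a rule that is off by 1.1 kcal/mol or less eight times out of ten; the ranking is kept in 338 of 374 ranked pairs; the 0.6 kcal/mol of a difference compares with 3.4 kcal/mol for a reaction energy on its own: at least double; agreement between the two settings is counted; the accuracy of the continuum model is a separate matter.

This pair: a change of 1.9 kcal/mol in the difference, outside the 1.1 kcal/mol that covers eight pairs in ten; the ethyl member stays the lower member, in the gas phase and in the conductor-like model of acetonitrile.

How often such an estimate holds was counted on some computed cases of the class; for further cases it may hold less often.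

A basis as small as def2-SVP describes oxidised sulfur poorly. On the same geometries the more reliable ωB97M-V/def2-TZVP gives gas-phase reaction energies of -26.4 kcal/mol for the ethyl member and -21.8 kcal/mol for the methoxy member.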